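On the left of `C1CC1[NH2+:8][BH3-:6].CC(C)(Cl)[CH:1]=[O:3]>>C1CC1[NH:8][BH2:6].CC(C)(Cl)[CH2:1][OH:3]`, a three-membered carbon ring stands on N8 of the amine borane, and a carbon bearing one chlorine and two methyl groups stands next to the carbonyl carbon C1 of the aldehyde. The step drawn here, read from left to right, is a transfer of two hydrogens from an amine borane to a carbonyl group. In `[BH3-:6][NH2+:8]C1CC1`, N8 is bonded to B6, to a ring carbon and to two hydrogens, H8 among them; it bears the formal positive charge. B6 bears three hydrogens, H6 among them, and the formal negative charge. In `CC(C)(Cl)[CH:1]=[O:3]`, C1 bears one hydrogen and is double-bonded to O3. Two bonds break: H8-N8 and B6-H6. Two bonds form: H8-O3 and H6-C1. H8 passes from N8 to O3, and H6 passes from B6 to C1, while C1-O3 drops to a single bond. The alcohol `CC(C)(Cl)[CH2:1][OH:3]` has two hydrogens on C1 and the former H8 on O3. In `[BH2:6][NH:8]C1CC1`, N8 bears one hydrogen and B6 two, and neither atom bears a formal charge. The structures are the gas-phase ones throughout, and a solvent model is laid on them in single-point calculations; as its zero a barrier has the separated molecules; every barrier here is an electronic energy at B3LYP-D3(BJ)/def2-SVP. This step's barrier stands at 2.2 kcal/mol in a conductor-like polarizable continuum model of acetonitrile and at 3.7 kcal/mol in the SMD (solvation model based on density) continuum model of acetonitrile, a shift of +1.5 kcal/mol with the change of model. With 292 steps of this class counted, the median shift of the barrier is +1.4 kcal/mol; eight of ten lie between +1.1 kcal/mol and +1.6 kcal/mol; this step, itself counted, lies within that span. Should a further step of the class come up, the estimate of the barrier in the SMD model of acetonitrile is the value in the conductor-like model of acetonitrile plus 1.4 kcal/mol; that estimate has a margin of 0.3 kcal/mol, the farthest that the span runs from its median; the margin tells how well the one model's barrier can stand in for the other's, nothing on either model's accuracy. On the present step 2.2 kcal/mol plus 1.4 kcal/mol comes out at 3.6 kcal/mol, beside 3.7 kcal/mol computed in the SMD model of acetonitrile; the two lie 0.1 kcal/mol apart, inside the margin; without the 1.4 kcal/mol of the rule the gap is 1.5 kcal/mol.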